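`CC(C)[N+:9](=[CH2:6])[CH-:8][C:4](C)=[C:1](C)[CH3:10]`

The bonds to be made and broken are H10-C6 and H10-C10, in the reaction `CC(C)[N+:9](=[CH2:6])[CH-:8][C:4](C)=[C:1](C)[CH3:10]>>CC(C)[N:9]([CH3:6])/[CH:8]=[C:4](/C)[C:1](C)=[CH2:10]`. The step drawn here, read from left to right, is a [1,6] shift of hydrogen from a methyl group, cis to the dipole on the far carbon of the vinyl group, to the methylene end of a vinyl azomethine ylide, giving an N-methyl-1-aminodiene. The reactant is an open-chain ylide. N9 carries a formal positive charge, an isopropyl group, a double bond to the methylene carbon C6 and a single bond to C8. C8, a carbon with one hydrogen, carries the formal negative charge. C8 is joined to C4, which bears a methyl group and a double bond to C1. C1 bears another methyl group and C10, the methyl carbon that holds H10. On the product side H10-C6 is a new bond, and C6 is now a methyl group on N9. H10-C10 is gone, and C10 is now a methylene end. C10-C1 rises to a double bond, and C4-C8 rises to a double bond. C1-C4 drops to a single bond, and N9-C6 drops to a single bond. The product carries no formal charge: N9 has three single bonds, to the isopropyl group, C6 and C8, and the diene unit runs from C10 through C1 and C4 to C8. As drawn, N9 and C1 lie on the same side of the C4-C8 double bond. Both levels are run on one set of geometries, from B3LYP-D3(BJ)/def2-SVP; a reaction energy is the difference between the reactant and the product, each at its lowest located minimum; electronic energies in the gas phase are used throughout. For this step the calculation gives a reaction energy of -24.2 kcal/mol at M06-2X/def2-TZVP and of -25.4 kcal/mol at ωB97M-V/def2-TZVP; that is a shift of -1.2 kcal/mol. Within the class, over 127 counted steps, the median shift is -1.7 kcal/mol and eight of ten fall between -2.6 kcal/mol and -1.0 kcal/mol; this step is among those counted and lies inside that span. On a further step of the class, take 1.7 kcal/mol off the value at M06-2X/def2-TZVP, and the result estimates that step's reaction energy at ωB97M-V/def2-TZVP, give or take 0.9 kcal/mol, that span's farthest reach from its median; it is the shift's spread that the margin measures: how near either level comes to the true value is another matter; 0.9 kcal/mol of margin on a median of 1.7 kcal/mol is more than half: what carries to a further step is the direction of the shift more than its size. This step by the rule: -24.2 kcal/mol less 1.7 kcal/mol comes to -25.9 kcal/mol; at ωB97M-V/def2-TZVP the calculation gives -25.4 kcal/mol; the difference, 0.5 kcal/mol, is inside the margin; the rule aside, 1.2 kcal/mol separates the value at M06-2X/def2-TZVP from the value at ωB97M-V/def2-TZVP.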